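Here is my reaction: `CC(=O)[CH:6]=[N+:4]=[N-:7].C/[CH:2]=[N:9]/c1ccccc1>>CC(=O)[C@@H:6]1[N:4]=[N:7][N:9](c2ccccc2)[C@@H:2]1C`. Partner A is `CC(=O)[CH:6]=[N+:4]=[N-:7]`, which bears N4, C6 and N7, and partner B is `C/[CH:2]=[N:9]/c1ccccc1`, which bears C2 and N9. I begin with the frontier orbitals, and I fix my conventions now. Energies are given in free energy (low modes after Grimme, 1 M) at ωB97X-D/def2-TZVP//B3LYP-D3(BJ)/def2-SVP in the gas phase and a barrier is counted from the separated molecules, unless something else is named. Partner A has the HOMO of partner A at -6.9 eV at B3LYP-D3(BJ)/def2-SVP and the LUMO of partner A at -2.2 eV at B3LYP-D3(BJ)/def2-SVP. Partner B has the HOMO of partner B at -6.2 eV at B3LYP-D3(BJ)/def2-SVP and the LUMO of partner B at -1.0 eV at B3LYP-D3(BJ)/def2-SVP. I pair each filled orbital with the empty one across. Which pairing has the narrower gap? The gap from the HOMO of partner A to the LUMO of partner B at B3LYP-D3(BJ)/def2-SVP, 5.9 eV, is larger than the gap from the HOMO of partner B to the LUMO of partner A at B3LYP-D3(BJ)/def2-SVP, 4.0 eV. I hold on to that and turn to the drawing. As drawn, from left to right, this step is a 1,3-dipolar cycloaddition of a diazo compound to an imine.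

Now I read the bonds. C6 has to bond to C2, and N7 has to bond to N9. Those are the two new bonds. C6-N4 drops to a single bond. C2-N9 drops to a single bond. The new ring has five atoms: C6, N4, N7, N9 and C2. C6 carries a hydrogen and the carbonyl group. C2 carries a hydrogen and a methyl group. N9 carries the phenyl ring. Three questions stay open for me. How far along is each new bond at the saddle point? Which partner gives electrons? What does it cost to bend each partner into shape?

I take the lengths. The saddle point has 1.99 Å for C6-C2 and 2.24 Å for N7-N9 at the transition state. At the other end I read C6-C2 measuring 1.54 Å at the product end of the path and N7-N9 measuring 1.35 Å. Bond orders are Wiberg bond orders in the IAO basis and charges are IAO charges, at B3LYP-D3(BJ)/def2-SVP. Which new bond has come further? The optimised structure has a C6-C2 bond order of 0.49 at the transition state and an N7-N9 bond order of 0.29. C6-C2 has covered 51% of the way to its product bond order, and N7-N9 has covered 25% of the way to its product bond order. At the transition state, N7-N9 is less advanced than C6-C2. I write down a synchronicity of 0.66 at the transition state for the pair. Along the path the bonds change in one stage, and the saddle point is early.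

Now the electrons. Partner A has given up 0.11 e of charge at the transition state, and partner B has taken up 0.11 e of charge at the transition state. Now the bending. The electronic distortion energy of partner A at B3LYP-D3(BJ)/def2-SVP in the gas phase, 28.0 kcal/mol, is larger than that of partner B, 13.1 kcal/mol. Once bent, the two partners meet with an electronic interaction energy of -22.1 kcal/mol between the two distorted partners at the transition state at B3LYP-D3(BJ)/def2-SVP in the gas phase.

Next, how high is the climb? The calculation gives a 37.8 kcal/mol barrier at ωB97X-D/def2-TZVP//B3LYP-D3(BJ)/def2-SVP in the gas phase, in free energy (low modes after Grimme, 1 M), above the separated molecules. Where does the step end? It closes with a -1.2 kcal/mol reaction energy at ωB97X-D/def2-TZVP//B3LYP-D3(BJ)/def2-SVP in the gas phase, in free energy (low modes after Grimme, 1 M), between the separate, relaxed molecules of the two sides.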